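What does swapping the methoxymethyl group for a fluorine do to this azide cycloaddition with a terminal alkyne?

Start with what the drawings show. The azide `C=CCN=[N+]=[N-]` is the same in both members. The fluoro member pairs it with `C#CCF`, and the methoxymethyl member pairs it with `C#CCCOC`. The reaction as drawn for the fluoro member is `C=CC[N:7]=[N+:9]=[N-:3].FC[C:8]#[CH:2]>>C=CC[n:7]1[n:9][n:3][c:8](CF)[cH:2]1`, and for the methoxymethyl member it is `C=CC[N:7]=[N+:9]=[N-:3].COCC[C:8]#[CH:2]>>C=CC[n:7]1[n:9][n:3][c:8](CCOC)[cH:2]1`. Two bonds form, N7-C2 and N3-C8. The product carries a ring of five atoms. C2 carries a hydrogen, and C8 carries the side chain. Neither varied group stands on a reacting atom. Each is attached to the carbon next to C8: a fluorine in one member, a methoxymethyl group in the other.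

Now try to reason from those structures alone. The forecaster reasoned that the fluorine would pull electron density out of the triple bond and lower the alkyne's empty orbitals. It expected the main interaction to run from the azide's filled orbital into that empty orbital, and it concluded that such a pull should ease the cycloaddition. The forecaster thought the oxygen of the methoxymethyl group would stand too far from C8 to pull much, and that the chain would act as a plain alkyl group. The forecaster concluded that the fluoro member would have the lower barrier, and it guessed the width of the gap as well.

Here the level is ωB97M-V/def2-TZVP//B3LYP-D3(BJ)/def2-SVP in the gas phase, energies are told in electronic energy and a barrier is measured from the separated molecules, save where something else is named. The blind forecast that the fluoro member would have the lower barrier holds: the barrier in electronic energy above the separated molecules at ωB97M-V/def2-TZVP//B3LYP-D3(BJ)/def2-SVP in the gas phase for the fluoro member, 17.0 kcal/mol, is lower than that for the methoxymethyl member, 20.8 kcal/mol. On the size of the gap, the blind forecast of 1.5 kcal/mol for the gap by which the fluoro member would lie below the other, both barriers taken in electronic energy above the separated molecules at ωB97M-V/def2-TZVP//B3LYP-D3(BJ)/def2-SVP in the gas phase, came out 2.3 kcal/mol too small. The barrier in electronic energy above the separated molecules at ωB97M-V/def2-TZVP//B3LYP-D3(BJ)/def2-SVP in the gas phase of the fluoro member lies 3.8 kcal/mol below that of the methoxymethyl member.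

Now take the transition states, one bond at a time. The varied group stands beside C8. The bond to ask about is N3-C8, with N7-C2 to be read beside it. N3-C8 at the transition state of the fluoro member, 2.23 Å, is longer than N7-C2, 2.16 Å. N7-C2 at the transition state of the methoxymethyl member, 2.18 Å, and N3-C8, 2.20 Å, are about the same.

Lengths are one measure, and bond orders are another. A word on terms: by bond order is meant the Wiberg bond order in the IAO basis, at B3LYP-D3(BJ)/def2-SVP. How far has each bond come? At the transition state of the fluoro member, N7-C2 and N3-C8 are about equally far along, and at the transition state of the methoxymethyl member, N7-C2 and N3-C8 are about equally far along. Across the pair, the two members are about the same in the N7-C2 distance, the N3-C8 distance, the share of its change in bond order that N7-C2 has made and the share of its change in bond order that N3-C8 has made, all at the transition state. Placed on the path, the transition state is early in both members.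

Then look at where the step ends: the reaction energy in electronic energy between the separate, relaxed molecules of the two sides at ωB97M-V/def2-TZVP//B3LYP-D3(BJ)/def2-SVP in the gas phase for the methoxymethyl member, -75.9 kcal/mol, is higher than that for the fluoro member, -77.1 kcal/mol. Finally, the barriers once more: the barrier in electronic energy above the separated molecules at B3LYP-D3(BJ)/def2-SVP in the gas phase for the fluoro member, 11.1 kcal/mol, is lower than that for the methoxymethyl member, 14.5 kcal/mol.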